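`C[Si](C)(C)O[C@@H:8]1[C:3](C)=[C:7](C)[C:2]1=O`

A: Start with the ring as drawn. The ring has four atoms. C2 is the carbonyl carbon. C7 and C3 each carry a methyl group and share the ring double bond. C8 carries one hydrogen and the trimethylsiloxy group, and it is bonded to both C3 and C2.

B: And the reaction itself?

A: It is drawn as `C[Si](C)(C)O[C@@H:8]1[C:3](C)=[C:7](C)[C:2]1=O>>C[Si](C)(C)O/[CH:8]=[C:3](\C)[C:7](C)=[C:2]=O`.

B: Which bonds does that change?

A: C2-C8 breaks. C2-C7 rises to a double bond. C3-C8 rises to a double bond. C7-C3 drops to a single bond. C2 keeps its oxygen, and C8 keeps its hydrogen and the siloxy group.

B: What kind of step is that?

A: As drawn, from left to right, this step is an electrocyclic ring opening of a cyclobutenone to a vinylketene.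

B: What would one expect from the structures alone?

A: The forecaster reasoned that the siloxy group on C8 should swing outward as the ring bond stretches. It reasoned that the oxygen lone pair should then feed into the stretching bond. The forecaster expected this to bring the barrier below that of a bare cyclobutenone.

B: And where along the path would the saddle point sit?

A: The forecaster expected the step to be close to thermoneutral. It reasoned that bond breaking, rotation and double-bond shifting should all run at once. Those two points should put the transition state near the middle of the path. The path should be one continuous stage with no intermediate shoulder.

B: Then to the calculation. What do its numbers stand on?

A: Barriers are counted from the minimum at the reactant end of the path; unless something else is named they are given in electronic energy, in the gas phase, at B3LYP-D3(BJ)/def2-SVP. The charges are IAO charges and the bond orders are of Wiberg's kind, in the IAO basis.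

B: Which bond do we watch along the path?

A: C2-C8 is the bond that breaks, and it joins C2, the carbonyl carbon, to C8, the carbon with the siloxy group. In the calculation, 4% into the stretch of the path in which the bonds change, the electronic energy at B3LYP-D3(BJ)/def2-SVP in the gas phase stands at 10.0 kcal/mol above the minimum at the reactant end of the path; C2-C8 is 1.64 Å long (bond order 0.84).

B: Where does the transition state lie?

A: The transition state comes at 54% of the stretch of the path in which the bonds change.

B: And C2-C8 at that saddle point?

A: Along the computed path, 54% into the stretch of the path in which the bonds change, the electronic energy at B3LYP-D3(BJ)/def2-SVP in the gas phase stands at 24.1 kcal/mol above the minimum at the reactant end of the path; C2-C8 is 2.10 Å long (bond order 0.40). At 54% of that stretch the path is not yet at its end: the energy there lies 18.7 kcal/mol above the minimum at the product end of the path. The step carries a reaction energy of 5.4 kcal/mol in electronic energy between the minima at the two ends of the path at B3LYP-D3(BJ)/def2-SVP in the gas phase. At this level and between these minima, the step is more uphill than the forecaster's guess of close to thermoneutral.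

B: How high is the barrier?

A: The calculation gives a barrier of 24.1 kcal/mol in electronic energy above the minimum at the reactant end of the path at B3LYP-D3(BJ)/def2-SVP in the gas phase. Beside it stands a barrier of 27.4 kcal/mol in electronic energy above the minimum at the reactant end of the path at ωB97M-V/def2-TZVP//B3LYP-D3(BJ)/def2-SVP in the gas phase.

B: Now set the forecast beside all this. What of the height?

A: On the height, the blind forecast of 26.0 kcal/mol for the barrier in electronic energy above the minimum at the reactant end of the path at B3LYP-D3(BJ)/def2-SVP in the gas phase was 1.9 kcal/mol too high, which counts as a hit.

B: And the place of the saddle point?

A: The blind forecast that the transition state would be central holds: judged by how far the bond changes have come, the transition state is central.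

B: The number of stages?

A: The course of the path: the forecast that the path would run in one stage holds: the path has a single stage.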